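How far along its path from reactants to product does the saddle point of this step lie, and where does that place the step among the other steps of its class?

The reactant end of the path, before any bond has started to change, holds two molecules, and the reaction as drawn is `Br[C:5]#[N+:4][O-:6].CC[C:3]#[C:1]C(=O)OC>>CC[c:3]1[c:5](Br)[n:4][o:6][c:1]1C(=O)OC`. As drawn, from left to right, this step is a 1,3-dipolar cycloaddition of a nitrile oxide to an alkyne.

One reactant, `[O-:6][N+:4]#[C:5]Br`, is the nitrile oxide. Its reacting atoms form a chain that runs C5, N4, O6. C5 carries a bromine atom and is joined to N4 by a triple bond, and N4 is joined to O6 by a single bond. As drawn, N4 bears a positive formal charge and O6 a negative one, with the molecule neutral overall.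

The other reactant, `CC[C:3]#[C:1]C(=O)OC`, is the alkyne, and each end of its triple bond carries a different group. C3 carries an ethyl group, attached through its methylene end. C1 carries a methyl ester group, attached through the carbonyl carbon. Neither C1 nor C3 carries a hydrogen.

C5 and O6 are the two ends of the reacting chain, and C3 and C1 are the two ends of the alkyne. Two new bonds link these ends. C5-C3 forms and joins the carbon bearing bromine to the carbon bearing the ethyl group. O6-C1 forms and joins the oxygen to the carbon bearing the ester group.

The product, `CC[c:3]1[c:5](Br)[n:4][o:6][c:1]1C(=O)OC`, is an isoxazole. Its ring holds five atoms, in the sequence C1, C3, C5, N4, O6. C5-N4 and C3-C1, both triple bonds in the reactants, are ring bonds in the product. N4 and O6 remain bonded, and no bond breaks. The product carries no formal charges. Each group stays on its atom: the bromine on C5, the ethyl group on C3 and the methyl ester group on C1. The bromine and the ethyl group therefore stand on neighbouring ring atoms, and the ester group stands on the ring carbon bonded to oxygen.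

How far have C5-C3 and O6-C1 come at the saddle point, where the reacting atoms form a ring of five atoms?

Energies are electronic, at B3LYP-D3(BJ)/def2-SVP in the gas phase, counted from the complex of the two partners; how far a bond has come means the share made of its change in Wiberg bond order between the path's two ends. The barrier comes to 14.1 kcal/mol, the reaction energy to -82.7 kcal/mol. The saddle point in numbers: C5-C3 2.24 Å (bond order 0.25) and O6-C1 2.41 Å (bond order 0.16). The 118 steps of its class, computed alike, have a median of 18% for how far the two forming bonds have come at the saddle point, and eight of ten lie between 16% and 20%; here it is 17% on the mean: this step lies at the lower edge of that span, within a point of its end. Cut in two at their median reaction energy, -76.2 kcal/mol, these steps part so: the more downhill half has its saddle points at a median of 17%, the other half at 19%: in this class the bonds have come less far at the saddle points of the more downhill steps; this step is of the more downhill half. Three classes, computed alike and ordered by their median reaction energies, each with that median and, behind it, the median of how far the bonds have come at its saddle points: this step's class, 118 steps: -76.2 kcal/mol, 18%; a ring closure of an alpha-diazoimine to a 1,2,3-triazole, 54 steps: -22.4 kcal/mol, 20%; an ester pyrolysis (syn elimination of an acid from a carboxylic or carbonic ester), 54 steps: +9.6 kcal/mol, 53%. In this step's class the bonds have come within 2 points of the class's median in eight of ten or more of the steps: so much to allow for on a next step of the class; less far the more downhill that next step is.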